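Question: how does `O=COCCCCl` split into `O=CO` and `C=CCCl`, and where along the path does the barrier lie?

Start with the structure as drawn, `ClC[CH2:6][CH2:3][O:9][CH:4]=[O:8]`. C3 is a methylene carbon bonded to the ester oxygen O9 and to C6. C6 is a methylene carbon too; it carries H6, and its other carbon neighbour is the chloromethyl group. O9 is bonded to the formyl carbon C4, which bears a hydrogen atom and the carbonyl oxygen O8. To reach the products, H6-O8 forms, while H6-C6 breaks and C3-O9 breaks. C6-C3 rises to a double bond, O9-C4 rises to a double bond, and C4-O8 drops to a single bond. At the transition state the reacting atoms H6, C6, C3, O9, C4 and O8 form a ring of six atoms.

What would one expect from the structures alone? The forecaster reasoned that the chloromethyl group on C6 would make H6 somewhat more acidic. It reasoned that the primary carbon C3 could stabilise little positive charge as its bond to oxygen stretches. The forecaster thought that a formate carbonyl oxygen would be a weaker base than that of an acetate. With no accelerating substituent, the barrier was expected to be that of an unactivated primary ester. The forecaster argued that two strong sigma bonds would be given up for a pi bond and an oxygen-hydrogen bond. Since C3 is primary, the forecaster expected the transfer of H6 to O8 to run ahead of the cleavage of C3-O9. The forecaster pictured all changes as one cyclic motion, so it expected a path in one stage. The hydrogen was expected to stand about midway between C6 and O8 at a central transition state.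

Now the calculation, with two conventions fixed beforehand. For the energies, what follows is electronic energy at B3LYP-D3(BJ)/def2-SVP in the gas phase wherever nothing else is named, with each barrier counted from the minimum at the reactant end of the path. For the bonds, charges are IAO charges and bond orders are Wiberg bond orders in the IAO basis.

Follow the path from the reactant end and look at three things: the distance from H6 to O8, the bond of H6 to C6, and the bond of C3 to O9. On the way to the top, 27% into the stretch of the path in which the bonds change, the electronic energy at B3LYP-D3(BJ)/def2-SVP in the gas phase stands at 33.0 kcal/mol above the minimum at the reactant end of the path; H6-O8 is 1.65 Å long (bond order 0.09), H6-C6 is 1.10 Å long (0.80), C3-O9 is 1.80 Å long (0.75).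

Next, where is the top of the path? In the computed path the transition state comes at 54% of the stretch of the path in which the bonds change. On its position, the blind forecast that the transition state would be central holds: judged by how far the bond changes have come, the transition state is central. The top of the climb is a 49.5 kcal/mol barrier in electronic energy above the minimum at the reactant end of the path at B3LYP-D3(BJ)/def2-SVP in the gas phase. A single-point energy on the same geometries yields a 53.2 kcal/mol barrier in electronic energy above the minimum at the reactant end of the path at ωB97M-V/def2-TZVP//B3LYP-D3(BJ)/def2-SVP in the gas phase. As to the height, the blind forecast of 48.0 kcal/mol for the barrier in electronic energy above the minimum at the reactant end of the path at B3LYP-D3(BJ)/def2-SVP in the gas phase came out 1.5 kcal/mol too low, which counts as a hit.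

Beyond the top, look at the same three contacts again, now asking where H6 sits. On the product side, 74% into the stretch of the path in which the bonds change, the electronic energy at B3LYP-D3(BJ)/def2-SVP in the gas phase stands at 39.3 kcal/mol above the minimum at the reactant end of the path; H6-O8 is 1.00 Å long (bond order 0.71), H6-C6 is 1.71 Å long (0.11), C3-O9 is 2.09 Å long (0.14).

Do the bonds change one by one? Of the two breaking bonds, H6-C6 reaches half of its change at 51% of the stretch of the path in which the bonds change, and C3-O9 reaches half of its change at 51% of that stretch. For the forming bond, H6-O8 reaches half of its change at 53% of that stretch. The blind forecast that H6-O8 would change before C3-O9 along the path stays open: the calculation does not settle it. Concerning the shape of the path, the forecast that the path would run in one stage holds: along the path the bonds change in one stage.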